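The question is what the step `COc1ccccc1[SiH2:5][C:2](C)=[O:3]>>COc1ccccc1[SiH2:5][O:3][C:2]C` does to the bonds between its labelled atoms, and what the calculation gives for its barrier. In the reactant `COc1ccccc1[SiH2:5][C:2](C)=[O:3]`, silicon, Si5, bears two hydrogens and a benzene ring, and that ring carries a methoxy group on the carbon next to the one bonded to Si5. Carbon C2 is the carbonyl carbon: it is bonded to Si5, to a methyl group and, by a double bond, to oxygen O3. O3 has no other partner in the reactant. Si5 and O3 are thus both attached to C2, and neither species as drawn carries a formal charge. As drawn, from left to right, this step is a 1,2-shift of silicon from carbon to oxygen in an acylsilane.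

Three bonds are involved, all among the labelled atoms Si5, C2 and O3. Si5-O3 forms. Si5-C2 breaks. C2-O3 drops to a single bond. The benzene ring, the methoxy group, the two hydrogens on silicon and the methyl group on C2 keep their bonds, and the bond from Si5 to the ring stays in place. Silicon has four bonds on both sides of the step: it exchanges a carbon partner for an oxygen partner. What is new in the product `C[C:2][O:3][SiH2:5]c1ccccc1OC` is the silicon-oxygen link: O3 now bears Si5 and C2 by two single bonds, and C2 bears O3 and the methyl group with no further substituent, a carbene carbon as drawn.

Counted from the reactant at its lowest located minimum: electronic energies, gas phase, geometries from B3LYP-D3(BJ)/def2-SVP throughout. From M06-2X/def2-TZVP to ωB97M-V/def2-TZVP this step's barrier goes from 31.3 kcal/mol to 31.5 kcal/mol: by +0.2 kcal/mol. In its class, 41 steps computed alike, the same change comes to -0.2 kcal/mol in the median and to between -0.5 kcal/mol and 0.0 kcal/mol in eight of ten: this step lies over the upper end of that span. Between M06-2X/def2-TZVP and ωB97M-V/def2-TZVP the class's median move is small, -0.2 kcal/mol: on a next step of this class computed alike it is the allowance that counts: 0.3 kcal/mol around the barrier at M06-2X/def2-TZVP with the median added, as in eight of ten or more of these steps. This step's own sum, 31.1 kcal/mol, misses its barrier at ωB97M-V/def2-TZVP by 0.4 kcal/mol: more than the allowance; taken as it is, the barrier at M06-2X/def2-TZVP misses that at ωB97M-V/def2-TZVP by 0.2 kcal/mol; this step is one of the 41 steps counted.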